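The bonds to be made and the bonds to be weakened go by the atom labels in this reaction: `C1[C@@H](CC[C@@H]1NC(/[CH:9]=[CH:3]/c1cc(cc(Cl)c1)Cl)=O)CN1CCC(c2ccc(cc2)OC)CC1.[CH:6]1=[CH:1][CH:8]=[CH:2]C1>>[C@@H]1(NC([C@H:9]2[C@@H:2]3C[C@@H:6]([CH:1]=[CH:8]3)[C@@H:3]2c2cc(cc(Cl)c2)Cl)=O)C[C@@H](CC1)CN1CCC(CC1)c1ccc(cc1)OC`. C3-C6 forms and C9-C2 forms. As drawn, C9-C3 falls to a single bond, C6-C1 turns into a single bond, C8-C2 becomes single, and C1-C8 becomes a double bond. This is a Diels-Alder reaction.

What sits on the reacting atoms? C9 carries the amide carbonyl group and C3 carries the dichlorophenyl ring. In the cyclopentadiene, C6 and C2 are joined through the methylene carbon. Further out, the amide nitrogen sits on a cyclopentane ring, and a methylene links that ring to a piperidine, which bears a methoxyphenyl group.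

C9 and C3 carry different groups, and that opens questions. Do the new bonds have the same length at the transition state, or is one of them shorter? How much double-bond character remains in the old bonds there? Which partner gives electrons? How high is the barrier, and where does the step end? A neural network potential named OrbMol v2 yielded the energies and geometries. The potential aims to copy ωB97M-V with def2-TZVPD. Energies and geometries both include a correction from a small network trained on like steps at the potential's target DFT level.

The geometry has to be known before anything else. At the saddle point, C9-C2 at the transition state, 2.24 Å, is longer than C3-C6, 2.16 Å. What is the yardstick for these distances? For comparison, the calculation gives C3-C6 measuring 1.57 Å at the path's end and a C9-C2 distance of 1.56 Å at the path's product end.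

A distance alone does not say how much bonding is present, and bond orders are needed for that. Here GFN2-xTB supplied charges and Wiberg bond orders. The forming bonds have a bond order of 0.34 for C3-C6 at the saddle and a bond order of 0.31 for C9-C2. The alkene bond of the substrate has a bond order of 1.43 for C9-C3. In the cyclopentadiene ring the calculation finds a bond order of 1.45 for C6-C1, a bond order of 1.46 for C8-C2 and a bond order of 1.41 for C1-C8.

Which way does electron density go between the partners? The cyclopentadiene has given up electron density at the saddle point, and the substrate has taken up electron density at the transition state.

The energies remain to be asked about. For what comes now, values are gas-phase electronic energy, counted from the complex of the two partners. The calculation puts the step at a barrier of 18.8 kcal/mol. And where does the step end? The two sides differ by a -23.6 kcal/mol reaction energy, between the minima at either end. The start is one located arrangement of the partners, in one conformer, which need not be the lowest. The carbonyl group on the alkene lies under the diene (endo), and the other approach is not told here.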